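The question is what this step does to its bonds, how high its barrier stands and what its transition state looks like. The forecaster could see the structures, the bonds that change, the level and the medium; it could see no number of the calculation, neither an energy nor a length. The step as drawn is `CC(C)OC[CH2:5][C:7](=O)[CH:6]=[N+:2]=[N-:9]>>CC(C)OC[CH2:5][CH:6]=[C:7]=O.[N:2]#[N:9]`. As drawn, from left to right, this step is a Wolff rearrangement.

On the left, an isopropyl group sits on the ether oxygen. That oxygen carries a methylene carbon, which is bonded to C5, a second methylene carbon. C5 is bonded to C7, the carbonyl carbon. C7 is also bonded to C6, which bears one hydrogen and the diazo group, with N2 next to C6 and N9 at the end. N2 has the formal positive charge and N9 the formal negative charge. On the right, C5 is bonded to C6, C7-C6 has risen to a double bond, the oxygen remains on C7, N2-N9 has risen to a triple bond, and N2 and N9 stand apart as dinitrogen. Two bonds break, C5-C7 and C6-N2, and one forms, C5-C6. C5 moves with its chain from C7 to C6.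

The forecaster assumed that the ether oxygen was too remote to take part, and it reasoned that C5 would migrate as a plain primary alkyl carbon. The forecaster reasoned that the conjugation of the diazo group with the carbonyl would have to be overcome. The forecaster argued that this conjugation and the three-centre arrangement at the migrating carbon would set the barrier. It guessed a figure for a thermal step with no catalyst and no light. The forecaster expected a transition state dominated by nitrogen loss, with the migration lagging. The forecaster expected C6-N2 to be stretched there, and C5-C6 should be only beginning to form. The forecaster reasoned that the new carbon-carbon bond would still be unformed at that point. The forecaster concluded that the transition state would be central.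

Now to the calculation, bond by bond. It locates a saddle point with a single imaginary frequency of 268i cm-1, and the path runs in one stage.

The bond to the departing nitrogen opens the lengths. The optimised structures have C6-N2 at 1.31 Å at the reactant end of the path and C6-N2 at 2.20 Å at the transition state. The forecast of 1.90 Å for C6-N2 is 0.30 Å shorter than the calculated value.

The migrating carbon comes next. Its new bond stands at C5-C6 at 2.23 Å, set beside C5-C6 at 1.51 Å at the product end of the path. The blind forecast of 2.05 Å for C5-C6 at the transition state is 0.18 Å shorter than the calculated value.

The old bond at the carbonyl carbon is the third length to look at. It spans C5-C7 at 1.53 Å at the reactant end of the path and C5-C7 at 1.59 Å at the transition state.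

The electronic side of the step comes next. By bond order is meant the Wiberg bond order in the IAO basis, by charge the IAO charge, at B3LYP-D3(BJ)/def2-SVP. The departing nitrogen N2 carries 0.26 e on N2 at the reactant end of the path and 0.05 e on N2 at the transition state. Its neighbour C6 carries -0.29 e on C6 at the reactant end of the path and -0.22 e on C6 at the transition state.

At the saddle point the three bonds that form or break stand at a bond order of 0.21 for C6-N2, a bond order of 0.17 for C5-C6 and a bond order of 0.80 for C5-C7. The two remaining bonds on the list stand at a bond order of 1.36 for C7-C6 and a bond order of 2.96 for N2-N9. Put as progress, C6-N2 stands at 85% of its change in bond order, while C5-C6 stands at 17% of its change in bond order. C5-C7 stands at 17% of its change in bond order. Of the stretching of the three forming and breaking bonds in the imaginary mode, C6-N2 makes up 73%. The three forming and breaking bonds have made 40% of their change in bond order on average at the transition state. The same structure has a synchronicity of 0.43 at the transition state. The blind forecast that the transition state would be central does not hold: the saddle point is early.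

The energies remain. Barriers are counted from the minimum at the reactant end of the path; unless something else is named they are given in free energy (harmonic, 1 M), in the gas phase, at ωB97M-V/def2-TZVP//B3LYP-D3(BJ)/def2-SVP. The step as a whole comes to a -40.8 kcal/mol reaction energy in free energy (harmonic, 1 M) between the minima at the two ends of the path at ωB97M-V/def2-TZVP//B3LYP-D3(BJ)/def2-SVP in the gas phase. The climb comes out as a 27.8 kcal/mol barrier in free energy (harmonic, 1 M) above the minimum at the reactant end of the path at ωB97M-V/def2-TZVP//B3LYP-D3(BJ)/def2-SVP in the gas phase. The blind forecast of 27.0 kcal/mol for the barrier in free energy (harmonic, 1 M) above the minimum at the reactant end of the path at ωB97M-V/def2-TZVP//B3LYP-D3(BJ)/def2-SVP in the gas phase lies 0.8 kcal/mol under the calculated value and counts as a hit.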